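`C/[C:1](N)=[C:2](/N)[CH:8]=[C:7](N)N`

The bonds to be made and broken all lie among the labelled carbons C1, C2, C7 and C8 of `C/[C:1](N)=[C:2](/N)[CH:8]=[C:7](N)N>>C[C@@:1]1(N)[C:7](N)(N)[CH:8]=[C:2]1N`. The bonds that change in this step: a carbon-carbon bond forms, a carbon-carbon single bond becomes a double bond and two carbon-carbon double bonds become single bonds; the members of its class, steps that start from one molecule, drawn from a public data set and recomputed here, share this pattern. In the steps of one class the same bonds change and the same ones share an atom; the members have at most 10 non-hydrogen atoms. The reactant, `C/[C:1](N)=[C:2](/N)[CH:8]=[C:7](N)N`, is an open-chain conjugated diene whose four diene carbons run in the sequence C7, C8, C2, C1: the double bonds C7-C8 and C2-C1 are joined through the single bond C2-C8. C7, at one end of the diene, carries two amino groups. C8 carries one hydrogen. C2 carries one amino group. C1, at the other end of the diene, carries one amino group and a methyl group. The molecule has four amino groups in all, three of them at the two ends of the diene. The two ends are joined as C7-C1 forms. C7-C8 drops to a single bond, C2-C8 rises to a double bond, and C2-C1 drops to a single bond. Reactant and product are isomers. The product, `C[C@:1]1(N)[C:2](N)=[CH:8][C:7]1(N)N`, is a cyclobutene, with a new four-membered ring of C1, C7, C8 and C2. C7 now bears its two amino groups on a saturated ring carbon, and C1 is a stereocentre bearing the methyl group and an amino group. C8 and C2 are the alkene carbons of the ring. Geometries from B3LYP-D3(BJ)/def2-SVP; on them electronic energies in the gas phase, barriers from the minimum at the reactant end of the path. From B3LYP/def2-SVP to B3LYP-D3(BJ)/def2-SVP this step's barrier goes from 37.2 kcal/mol to 36.0 kcal/mol: by -1.2 kcal/mol. Its class, 388 steps computed alike, has a median of -0.5 kcal/mol for that change, with eight of ten from -1.2 kcal/mol to +0.1 kcal/mol: this step lies at the lower edge of that span. The class's median move is small, -0.5 kcal/mol, so it is the allowance that counts; take the barrier at B3LYP/def2-SVP of a next step computed alike and add the median of its class; the barrier at B3LYP-D3(BJ)/def2-SVP should lie within 0.7 kcal/mol of that: it held in eight of ten or more of these steps. Two distances for this step: 1.2 kcal/mol between its barriers at B3LYP/def2-SVP and at B3LYP-D3(BJ)/def2-SVP as they stand, 0.7 kcal/mol once the median is added (36.7 kcal/mol): the latter is within the allowance. The 388 steps counted include this step.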